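The question: how high is the barrier of the step `FC(F)(F)[C:6]([CH:8]=[CH2:3])=[CH2:7].C/[N:9]=[CH:4]/C1CC1>>C[N:9]1[CH2:7][C:6](C(F)(F)F)=[CH:8][CH2:3][C@@H:4]1C1CC1`, and how does the number change with the kind of energy, the level and the medium?

In the diene the trifluoromethyl group sits on C6, which also bears the methylene end C7 and is bonded to C8. In the imine a methyl group sits on N9 and a cyclopropyl group on C4. The new bonds C3-C4 and C7-N9 form, and the product holds a six-membered ring. C8-C6 rises to a double bond; C3-C8, C6-C7 and C4-N9 each drops to a single bond.

As drawn, from left to right, this step is a hetero-Diels-Alder reaction of a diene with a heterodienophile.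

The forecaster reasoned that the trifluoromethyl group would leave the diene electron-poor and that the imine would be an unactivated dienophile. It expected a mediocre orbital match and thus a barrier above that of an activated pair. The forecaster argued that the diene would also have to pay for its s-cis conformation. Two pi bonds would be traded for two sigma bonds in the new ring. The forecaster expected a release of energy from this trade. A carbon-nitrogen sigma bond gained for a carbon-nitrogen pi bond lost should pay less than in the all-carbon case.

Unless something else is named, barriers are counted from the separated molecules and given in electronic energy, in the gas phase, at ωB97M-V/def2-TZVP//B3LYP-D3(BJ)/def2-SVP. On that convention the calculation gives a 17.9 kcal/mol barrier in electronic energy above the separated molecules at ωB97M-V/def2-TZVP//B3LYP-D3(BJ)/def2-SVP in the gas phase. For the height of this climb, the blind forecast of 27.0 kcal/mol for the barrier in electronic energy above the separated molecules at ωB97M-V/def2-TZVP//B3LYP-D3(BJ)/def2-SVP in the gas phase was 9.1 kcal/mol too high.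

The first correction brings a 19.7 kcal/mol barrier in electronic energy with zero-point energy above the separated molecules at ωB97M-V/def2-TZVP//B3LYP-D3(BJ)/def2-SVP in the gas phase. Thermal terms then yield a 19.2 kcal/mol barrier in enthalpy above the separated molecules at ωB97M-V/def2-TZVP//B3LYP-D3(BJ)/def2-SVP in the gas phase. Entropy enters with a 32.7 kcal/mol barrier in free energy (harmonic, 1 atm) above the separated molecules at ωB97M-V/def2-TZVP//B3LYP-D3(BJ)/def2-SVP in the gas phase. The other standard state brings a 30.8 kcal/mol barrier in free energy (harmonic, 1 M) above the separated molecules at ωB97M-V/def2-TZVP//B3LYP-D3(BJ)/def2-SVP in the gas phase.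

The treatment of low modes after Grimme places each vibration's entropy between that of a harmonic oscillator and that of a free rotor, the softer the vibration the closer to the rotor, while zero-point energy and enthalpy stay harmonic. With it the calculation arrives at a 33.5 kcal/mol barrier in free energy (low modes after Grimme, 1 atm) above the separated molecules at ωB97M-V/def2-TZVP//B3LYP-D3(BJ)/def2-SVP in the gas phase. The other standard state then yields a 31.6 kcal/mol barrier in free energy (low modes after Grimme, 1 M) above the separated molecules at ωB97M-V/def2-TZVP//B3LYP-D3(BJ)/def2-SVP in the gas phase.

The level of theory is the next variable. Level after level on the same structures (the saddle point and the minima on both sides, from B3LYP-D3(BJ)/def2-SVP), the barrier in electronic energy above the separated molecules in the gas phase reads 11.7 kcal/mol at B3LYP-D3(BJ)/def2-SVP, 14.4 kcal/mol at M06-2X/6-311+G(d,p), 9.6 kcal/mol at PBE0-D3(BJ)/def2-SVP, 13.2 kcal/mol at PBE0-D3(BJ)/def2-TZVP and 17.9 kcal/mol at ωB97M-V/def2-TZVP.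

The continuum solvents come last. For toluene, going from the gas phase to a conductor-like polarizable continuum model of toluene at B3LYP-D3(BJ)/def2-SVP, in electronic energy, moves the barrier, counted from the separated molecules, by 0.1 kcal/mol: the two values count as about the same. For acetonitrile, going from the gas phase to the SMD (solvation model based on density) continuum model of acetonitrile at B3LYP-D3(BJ)/def2-SVP, in electronic energy, lowers the barrier, counted from the separated molecules, by 1.7 kcal/mol.

The path has a reaction energy of -27.0 kcal/mol in electronic energy between the minima at the two ends of the path at ωB97M-V/def2-TZVP//B3LYP-D3(BJ)/def2-SVP in the gas phase. The two sides show a reaction energy of -36.1 kcal/mol in electronic energy between the separate, relaxed molecules of the two sides at ωB97M-V/def2-TZVP//B3LYP-D3(BJ)/def2-SVP in the gas phase. The blind forecast of -34.0 kcal/mol for the reaction energy in electronic energy between the separate, relaxed molecules of the two sides at ωB97M-V/def2-TZVP//B3LYP-D3(BJ)/def2-SVP in the gas phase was 2.1 kcal/mol too high.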